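`CS[C:8](=[S:2])[O:5][C@@:3](C)(C(F)(F)F)[CH3:6]>>CS[C:8]([SH:2])=[O:5].C[C:3](C(F)(F)F)=[CH2:6]`

`CS[C:8](=[S:2])[O:5][C@:3](C)(C(C)=O)[CH3:6]>>CS[C:8]([SH:2])=[O:5].CC(=O)[C:3](C)=[CH2:6]`

Each of the two reactions drawn here, read from left to right, is a Chugaev elimination.

One change separates the two structures: the group on C3 is a trifluoromethyl group in the trifluoromethyl member and an acetyl group in the acetyl member. The rest of the drawing is shared, so one account covers both. Each reactant is a dithiocarbonate. C8 carries a methylthio group, a double bond to S2 and a single bond to O5, and O5 leads on to the tertiary carbon C3. Besides O5 and the changed group, C3 holds a plain methyl group and the methyl carbon C6, and H6 is one of the hydrogens on C6.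

In the reaction, the H6-S2 bond forms, while the H6-C6 bond and the C3-O5 bond break. C6-C3 rises to a double bond, O5-C8 rises to a double bond, and C8-S2 drops to a single bond. The reacting atoms form a ring of six atoms at the transition state. The changed group sits directly on C3, a reacting atom that loses its bond to O5.

Both members give the same sulfur product: C8 bears the methylthio group, S2 with the former H6 on it, and a double bond to O5. The second product is an alkene with its double bond at C6-C3, still carrying the changed group on C3; for the acetyl member this alkene is an enone.

Two barriers that lie 1.0 kcal/mol or less apart count as too close to call; no structure is optimised anew for either level: the geometries are those of B3LYP-D3(BJ)/def2-SVP; the two barriers have one kind of zero: the reactant at its lowest located minimum; every barrier below is an electronic energy in the gas phase.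

At B3LYP-D3(BJ)/def2-SVP one finds a barrier of 33.1 kcal/mol for the trifluoromethyl member and of 29.7 kcal/mol for the acetyl member; the gap is 3.4 kcal/mol, and the lower barrier is the acetyl member's.

The trifluoromethyl member comes to a barrier of 39.9 kcal/mol at ωB97M-V/def2-TZVP, the acetyl member to one of 37.7 kcal/mol: the acetyl member has the lower one, by 2.2 kcal/mol.

From B3LYP-D3(BJ)/def2-SVP to ωB97M-V/def2-TZVP the trifluoromethyl member's barrier moves by +6.8 kcal/mol and the acetyl member's by +8.0 kcal/mol; the gap between the two, counted as the acetyl member's barrier less the trifluoromethyl member's, changes from -3.4 kcal/mol to -2.2 kcal/mol, by 1.2 kcal/mol.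

Over 74 counted pairs, made of 90 reactions of this class, a gap moves by 0.6 kcal/mol in the median where a barrier moves by 6.0 kcal/mol (sizes alone), and by 1.2 kcal/mol or less in eight pairs of ten; 55 of the pairs have a gap that is called at B3LYP-D3(BJ)/def2-SVP: at ωB97M-V/def2-TZVP the order is kept in 45 of these, turned round in none and too close to call in 10; the count holds this pair too.

Should a further pair of this class come up, take the gap at B3LYP-D3(BJ)/def2-SVP as the estimate of the gap at ωB97M-V/def2-TZVP, usually to within 1.2 kcal/mol; the barriers themselves move at least twice as far: 6.0 kcal/mol in the median against 0.6 kcal/mol; how true either level is lies outside these numbers.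

Worked on this pair: a move of 1.2 kcal/mol, within the 1.2 kcal/mol that eight of ten keep; the acetyl member has the lower barrier at B3LYP-D3(BJ)/def2-SVP and at ωB97M-V/def2-TZVP alike: the order holds.

How often such an estimate holds was counted on some computed cases of the class; for further cases it may hold less often.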